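How much does one swapped group change the barrier of a ring closure?

I start with the isobutyl member: `CC(C)C[C-:5]([C:7](C)=[CH2:9])[N+:3](C)=[CH2:1]>>CC(C)C[C:5]1=[C:7](C)[CH2:9][CH2:1][N:3]1C`. I read the left side atom by atom. C5 carries the formal negative charge and bears the isobutyl group. N3 carries the formal positive charge and is double-bonded to the methylene carbon C1. C7 is bonded to C5, bears a methyl group, and is double-bonded to the methylene carbon C9.

On the right side, C1-C9 forms. N3-C1 drops to a single bond. C7-C9 drops to a single bond. C5-C7 rises to a double bond. The product holds a five-membered ring.

Now the partner: `COC(OC)[C-:5]([C:7](C)=[CH2:9])[N+:3](C)=[CH2:1]>>COC(OC)[C:5]1=[C:7](C)[CH2:9][CH2:1][N:3]1C`. Every atom of the reacting frame stays. A dimethoxymethyl group stands on C5 where the isobutyl group stood.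

Where does that place the change? C5 is neither end of the new bond. It is bonded to N3 and to C7, and each of those is bonded to one end of the new bond. C5 is also one end of C5-C7, the bond that becomes double.

So I have three open questions. How high is each barrier? What does the new bond look like at each transition state? Where does each step end?

I fix the terms for the energies. Unless something else is named, an energy here is an electronic energy at ωB97M-V/def2-TZVP on geometries from B3LYP-D3(BJ)/def2-SVP in the gas phase and a barrier is counted from the reactant at its lowest located minimum.

Now the effect of the swap. Going from the dimethoxymethyl member to the isobutyl member raises the barrier in electronic energy above the reactant at its lowest located minimum at ωB97M-V/def2-TZVP//B3LYP-D3(BJ)/def2-SVP in the gas phase by 1.2 kcal/mol, from 7.1 kcal/mol to 8.3 kcal/mol.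

Next I look at each transition state. The group sits on neither end of C1-C9, the one bond drawn as forming, and I take that bond now. How long is it? C1-C9 at the transition state of the isobutyl member, 2.48 Å, is longer than that bond at the transition state of the dimethoxymethyl member, 2.44 Å.

Length is one measure. I want the bond's progress too, and that needs a definition: the bond orders are of Wiberg's kind, in the IAO basis, at B3LYP-D3(BJ)/def2-SVP. How far has C1-C9 come on that scale? The share of its change in bond order that C1-C9 has made at the transition state of the dimethoxymethyl member, 31%, and that at the transition state of the isobutyl member, 27%, are about the same.

Where do these saddle points stand on the path? The transition state is early in both members.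

Then the end of the step, with both rings closed. The reaction energy in electronic energy between the reactant and the product, each at its lowest located minimum at ωB97M-V/def2-TZVP//B3LYP-D3(BJ)/def2-SVP in the gas phase for the dimethoxymethyl member, -49.6 kcal/mol, is higher than that for the isobutyl member, -51.7 kcal/mol.

One check remains: the barriers from the method that made the geometries. The barrier in electronic energy above the reactant at its lowest located minimum at B3LYP-D3(BJ)/def2-SVP in the gas phase for the isobutyl member, 9.1 kcal/mol, is higher than that for the dimethoxymethyl member, 7.5 kcal/mol.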